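Question: the allyl cyanate `Brc1ccc([C@H:3]([CH:4]=[CH2:9])[O:1][C:6]#[N:8])cc1` can rearrange to an isocyanate with a Z or an E double bond; which of the two paths has which barrier, and what separates the two transition states?

Start from the drawn structure. C3 carries four different things: a hydrogen, the para-bromophenyl ring, the vinyl group made of C4 and C9, and the oxygen O1 of the cyanate group. O1 is joined to C6, and C6 is triply bonded to the terminal nitrogen N8. The bromine sits at the opposite end of the aryl ring from C3.

Both paths change the same bonds. O1-C3 breaks, and N8-C9 forms. In the drawn structures C3-C4 rises to a double bond, C4-C9 drops to a single bond, C6-O1 rises to a double bond and N8-C6 drops to a double bond. The reacting atoms O1, C3, C4, C9, N8 and C6 form a ring of six atoms at the transition state. The fork lies in the new C3-C4 alkene. One path, the Z-alkene path, ends in `[O:1]=[C:6]=[N:8][CH2:9]/[CH:4]=[CH:3]\c1ccc(Br)cc1`. The other, the E-alkene path, ends in `[O:1]=[C:6]=[N:8][CH2:9]/[CH:4]=[CH:3]/c1ccc(Br)cc1`. The starting structure of the second path is drawn as `[CH2:9]=[CH:4][C@@H:3]([O:1][C:6]#[N:8])c1ccc(Br)cc1`, with the opposite configuration at C3.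

What would one expect from the structures alone? The forecaster reasoned that the configuration drawn at C3 is a mirror-image detail that could not change the energies. The forecaster pictured a chair-like array of the six atoms, in which the aryl group would sit pseudo-equatorial on the way to the E-alkene and pseudo-axial on the way to the Z-alkene. It reasoned that the axial aryl ring would be pushed toward the region of the new nitrogen-carbon bond and toward the hydrogens on C9 and C4, though it was mistaken about the hydrogen on C4, which points away from an axial aryl ring. The forecaster thought the bromine too remote to matter, and it assumed that the cyanate end would behave alike in both paths. The forecaster expected that the E-alkene path would have the lower barrier, by the amount that an axial aryl group should bring.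

For the energies, the level is ωB97M-V/def2-TZVP//B3LYP-D3(BJ)/def2-SVP in the gas phase and the energies are given in electronic energy, unless something else is named; a barrier is counted from the reactant at its lowest located minimum. As to the direction, the blind forecast that the E-alkene path would have the lower barrier holds: the barrier in electronic energy above the reactant at its lowest located minimum at ωB97M-V/def2-TZVP//B3LYP-D3(BJ)/def2-SVP in the gas phase on the E-alkene path, 14.7 kcal/mol, is lower than that on the Z-alkene path, 18.1 kcal/mol. The size of the difference: the blind forecast of 2.5 kcal/mol for the gap by which the E-alkene path would lie below the other, both barriers taken in electronic energy above the reactant at its lowest located minimum at ωB97M-V/def2-TZVP//B3LYP-D3(BJ)/def2-SVP in the gas phase, came out 0.9 kcal/mol too small, which counts as a hit.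

Put as a verdict between the two paths, the E-alkene path is favoured over the Z-alkene path, of the paths computed, and the barrier in electronic energy above the reactant at its lowest located minimum at ωB97M-V/def2-TZVP//B3LYP-D3(BJ)/def2-SVP in the gas phase of the E-alkene path lies 3.4 kcal/mol below that of the Z-alkene path. On the product side, the reaction energy in electronic energy between the separate, relaxed molecules of the two sides at ωB97M-V/def2-TZVP//B3LYP-D3(BJ)/def2-SVP in the gas phase on the Z-alkene path, -27.3 kcal/mol, is higher than that on the E-alkene path, -28.9 kcal/mol.

Now the two saddle points, beginning with the geometry. The optimised Z-alkene structure has N8-C9 at 2.58 Å and O1-C3 at 2.05 Å at the Z-alkene transition state. Its E-alkene counterpart has N8-C9 at 2.69 Å and O1-C3 at 1.99 Å at the E-alkene transition state.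

For how far each bond has come, the bond orders are of Wiberg's kind, in the IAO basis, at B3LYP-D3(BJ)/def2-SVP. By that count O1-C3 is further along than N8-C9 at the Z-alkene transition state, and at the E-alkene transition state, N8-C9 is less advanced than O1-C3. As for the position along the path, the transition state is early in both paths. Beyond this, the two paths are about the same in the mean share of their change in bond order that the two forming and breaking bonds have made and the synchronicity, all at the transition state.

The geometry's own level was asked as well, and there the barrier in electronic energy above the reactant at its lowest located minimum at B3LYP-D3(BJ)/def2-SVP in the gas phase on the Z-alkene path, 11.8 kcal/mol, is higher than that on the E-alkene path, 9.1 kcal/mol.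

Which N8-C9 distance at the transition state goes with the lower barrier?

In this pair the lower barrier in electronic energy above the reactant at its lowest located minimum at ωB97M-V/def2-TZVP//B3LYP-D3(BJ)/def2-SVP in the gas phase goes with the longer N8-C9 distance at the transition state.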